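`C[C:5]#[CH:1].COC(OC)[S:8][OH:9]`

A methyl group sits on C5, one hydrogen sits on C1, and a dimethoxymethyl group sits on S8 in the reaction as drawn: `C[C:5]#[CH:1].COC(OC)[S:8][OH:9]>>COC(OC)[S@:8](/[CH:1]=[CH:5]/C)=[O:9]`.

The step drawn here, read from left to right, is a syn addition of a sulfenic acid to an alkyne over five centres, giving the vinyl sulfoxide.

What stands on each side? On the left are propyne, `[CH:1]#[C:5]C`, a terminal alkyne with C1 at its end, and the sulfenic acid `COC(OC)[S:8][OH:9]`, whose sulfur S8 holds the dimethoxymethyl group and the hydroxyl oxygen O9. On the right is a single molecule, the vinyl sulfoxide `C/C=C/[S@](=O)C(OC)OC`.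

Which bonds are new and which are gone? The product side has C1-S8 and C5-H9 as new bonds, and O9-H9 is gone: H9 passes from O9 to C5. C1-C5 is a triple bond on the left and a double bond on the right. The sulfur-oxygen bond is drawn single in the acid and double in the sulfoxide.

What sits at the reacting atoms in the product? C1 bears S8 and its own hydrogen, and C5 bears the methyl group and the former H9. Across the double bond, S8 and the methyl group are drawn trans, with H9 on the side of S8. S8 is drawn with a defined configuration, bonded to O9, C1 and the dimethoxymethyl carbon.

The energies are electronic, in the gas phase; one set of geometries, optimised at B3LYP-D3(BJ)/def2-SVP, serves both levels; by reaction energy is meant the difference between the separate, relaxed molecules of the two sides.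

This step's reaction energy is -24.6 kcal/mol at B3LYP-D3(BJ)/def2-SVP and -28.0 kcal/mol at ωB97M-V/def2-TZVP: the reaction energy shifts by -3.4 kcal/mol.

In this class, with 289 steps counted, the shift has a median of -4.4 kcal/mol, eight of ten from -5.1 kcal/mol to -2.8 kcal/mol; among those counted, this step lies inside that span.

Given a further step of the class, the class's rule gives that step's reaction energy at ωB97M-V/def2-TZVP as the one at B3LYP-D3(BJ)/def2-SVP less 4.4 kcal/mol, with a margin of 1.6 kcal/mol (how far that span reaches from its median); the margin tells how well the one level can stand in for the other in this class, not how accurate either is.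

Worked on this step, -24.6 kcal/mol less 4.4 kcal/mol makes -29.0 kcal/mol, against -28.0 kcal/mol at ωB97M-V/def2-TZVP; the two values lie 1.0 kcal/mol apart, inside the margin.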